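Question: in `Fc1cc(F)cc([S@:4](=[O:1])[S:9][CH2:7]c2ccccc2)c1>>Fc1cc(F)cc([S:4][OH:1])c1.c1ccc([CH:7]=[S:9])cc1`, which of the bonds H7-O1, H7-C7 and S9-S4 are made, which are broken, and what does each reacting atom bear on either side of the arrow?

H7-O1 has to be made, and H7-C7 and S9-S4 have to be broken. As drawn, from left to right, this step is a syn elimination of a thiosulfinate over five centres, giving a thiocarbonyl compound and a sulfenic acid.

The reactant is one molecule, `[O:1]=[S@:4]([S:9][CH2:7]c1ccccc1)c1cc(F)cc(F)c1`. Its S4 is a stereocentre as drawn and carries three groups: O1 by a double bond, S9 by a single bond, and a benzene ring with a fluorine at both positions meta to S4. O1 bears no other atom. S9 is divalent, joined to S4 and to C7. C7 is a methylene carbon that bears the phenyl group, H7 and a second hydrogen. The five centres of the step are O1, S4, S9, C7 and H7.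

H7 stands on C7 in the reactant and on O1 in the products. S9-S4 breaks, and this divides the molecule into two. C7-S9 rises to a double bond.

One product is the sulfenic acid `[OH:1][S:4]c1cc(F)cc(F)c1`, where the new H7-O1 bond gives O1 a single bond to S4 and one to H7, and S4 now bears only the ring and O1. The other is the thiocarbonyl compound `[S:9]=[CH:7]c1ccccc1`, where C7 bears the phenyl group, one hydrogen and a terminal S9.

In this class one molecule passes through the saddle point; level, geometries and harmonic frequencies: B3LYP-D3(BJ)/def2-SVP, gas phase; both barriers count from the reactant at its lowest located minimum. To the electronic barrier is added the change in zero-point energy, the energy that a molecule's vibrations keep even at absolute zero. This step's barrier is 14.3 kcal/mol in electronic energy and 10.8 kcal/mol with zero-point energy: a correction of -3.5 kcal/mol. The class is counted over 96 steps: their median correction is -3.5 kcal/mol, and four in five of them fall between -3.9 kcal/mol and -3.3 kcal/mol; the step told here lies inside that range. Expect a further step's barrier with zero-point energy to be its electronic barrier less 3.5 kcal/mol, with a margin of 0.4 kcal/mol, as in at least four of five counted steps of the class. For this step the median correction gives 10.8 kcal/mol, the computed barrier 10.8 kcal/mol: a gap of 0.0 kcal/mol, inside the margin. A basis as small as def2-SVP describes oxidised sulfur poorly. This step's electronic barrier is better taken from ωB97M-V/def2-TZVP, which on the same geometries gives 26.3 kcal/mol.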